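Take the drawing in front of you, `Cc1ccc([C:8](/[CH:4]=[CH:3]\[O:1][C:2](C)=O)=[O:5])cc1>>Cc1ccc(/[C:8](=[CH:4]/[CH:3]=[O:1])[O:5][C:2](C)=O)cc1`, and start with what sits on the reacting atoms. On the left, C8 is a ketone carbon: it carries O5 as its carbonyl oxygen and a benzene ring with a methyl group para to C8. Next to it stands C4, a vinyl carbon with one hydrogen, double-bonded to C3, which also has one hydrogen and carries O1. And O1 holds the acetyl group: C2 is the carbonyl carbon of that group, with a methyl group and an unlabelled oxygen of its own. The step drawn here, read from left to right, is a 1,5-shift of an acyl group between the two oxygens of an enol ester of a 1,3-dicarbonyl compound.

What must change to get from left to right? Begin by walking along the atoms that link the two oxygens: O1, C3, C4, C8, O5, a chain with three carbons between the two oxygens. Which bond is new? O5-C2 forms, and O1-C2 breaks. The acetyl group has changed its oxygen, and C2 keeps its methyl group and its unlabelled oxygen. What of the chain itself? The drawn double bonds shift along it. C8-C4 rises to a double bond, and C3-O1 rises to a double bond. O5-C8 drops to a single bond, and C4-C3 drops to a single bond.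

What do you have on the right? C3 has become an aldehyde carbon, with O1 as its carbonyl oxygen and its one hydrogen still in place. C4 keeps its one hydrogen and stands double-bonded to C8. C8 still bears the tolyl ring, and O5, now an ester oxygen with two single bonds, carries the acetyl group. So the ketone carbon of the left-hand structure is an enol carbon on the right, and the enol carbon on the left that held the acetyl group through its oxygen is an aldehyde carbon on the right. Which parts stand apart from all these changes? The benzene ring, its methyl group and the methyl group of the acetyl unit appear alike on both sides.

A bond's progress is the share made of its change in Wiberg bond order from end to end of the path; the energies, electronic, in the gas phase, at B3LYP-D3(BJ)/def2-SVP, count from the minimum at the reactant end of the path. The barrier comes to 11.9 kcal/mol, the reaction energy to -0.1 kcal/mol. The saddle point in numbers: O5-C2 1.75 Å (bond order 0.46) and O1-C2 1.76 Å (bond order 0.46). On the mean the two forming and breaking bonds have come 50% of their way at the saddle point; the 73 steps of its class computed alike show a median of 50%, eight of ten between 49% and 51%: this step lies at that median. Of these steps the half with a reaction energy of +0.3 kcal/mol or under has its saddle points at a median of 50%, the other half at 51%: within a point of each other: in this class the two halves do not part; this step is of the half with the lower reaction energies. Beside two other classes computed alike, from the most downhill on, each with its median reaction energy and the median of how far the bonds have come at its saddle points: 46 steps of the kind a 1,3-dipolar cycloaddition of a nitrile ylide to an alkyne: -91.5 kcal/mol, 16%; 162 steps of the kind a [3,3]-sigmatropic rearrangement of an allylic cyanate or thiocyanate to an isocyanate or isothiocyanate: -29.8 kcal/mol, 38%; this step's own class, 73 steps: +0.3 kcal/mol, 50%. On a next step of this step's class allow for one point to either side of the class's median: eight of ten or more of its steps lie within that.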